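Two bonds have to be made in `COC(=O)[N:8]=[N+:9]=[N-:2].COC(=O)C[C:1]#[C:7]C>>COC(=O)C[c:1]1[n:8](C(=O)OC)[n:9][n:2][c:7]1C`: N8-C1 and N2-C7. Nothing is drawn as broken. The azide is a chain of three nitrogen atoms, N8, N9 and N2, drawn with a double bond from N8 to N9 and another from N9 to N2. The central N9 bears the positive formal charge and the terminal N2 the negative one, while N8 carries the methoxycarbonyl group. The alkyne has its triple bond between C1 and C7. C1 carries a methylene group with a methyl ester on it, and C7 carries a methyl group.

The drawn product contains a five-membered ring of three nitrogen atoms and two carbon atoms. In that ring N8 is bonded to C1 and N9, and N2 is bonded to N9 and C7. Both C1-C7 and N9-N2 stand in the ring, each still joining its two atoms. The nitrogen with the methoxycarbonyl group therefore ends up next to the carbon with the ester-bearing methylene group, and the methyl-bearing carbon ends up next to the terminal nitrogen.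

The step drawn here, read from left to right, is a 1,3-dipolar cycloaddition of an azide to an alkyne.

Two conventions apply from here on. What follows is electronic energy at B3LYP-D3(BJ)/def2-SVP in the gas phase, with each barrier counted from the complex of the two partners, wherever nothing else is named. By bond order is meant the Wiberg bond order in the IAO basis, by charge the IAO charge.

What separates N8 from C1, and N2 from C7, at the low end of the stretch in which the bonds change? At 1% of the stretch of the path in which the bonds change, the electronic energy at B3LYP-D3(BJ)/def2-SVP in the gas phase is 16.1 kcal/mol above the complex of the two partners, with N8-C1 at 2.49 Å (bond order 0.06), N2-C7 at 2.52 Å (0.07).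

Where does the transition state lie? The transition state comes at 30% of the stretch of the path in which the bonds change.

How high is that saddle point? The calculation gives a 22.7 kcal/mol barrier above the complex of the two partners, in electronic energy at B3LYP-D3(BJ)/def2-SVP in the gas phase. Beside it stands a 26.4 kcal/mol barrier above the complex of the two partners, in electronic energy at ωB97M-V/def2-TZVP//B3LYP-D3(BJ)/def2-SVP in the gas phase.

How far have the two forming bonds come at the saddle point? Early or late is judged here by the bond orders: on average the two forming bonds have come 23% of their way at the transition state (early under 40%, late over 60%), which makes it early; the place on the way, in per cent of the stretch, is a second measure. The path runs in one stage.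

What do the distances N8-C1 and N2-C7 and the energy come to at a point beyond the saddle? At 51% of the stretch of the path in which the bonds change, the electronic energy at B3LYP-D3(BJ)/def2-SVP in the gas phase is 16.3 kcal/mol above the complex of the two partners, with N8-C1 at 2.06 Å (bond order 0.47), N2-C7 at 1.84 Å (0.64). At 51% of that stretch the path is not yet at its end: the energy there lies 74.3 kcal/mol above the minimum at the product end of the path. The step as a whole comes out with a reaction energy of -58.0 kcal/mol between the minima at the two ends of the path, in electronic energy at B3LYP-D3(BJ)/def2-SVP in the gas phase.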